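Class, you have nothing in front of you but this drawing: `C[C:6]1(C)[C:8](=O)[O:1][C@@H:5]1C(F)(F)F>>C[C:6](C)=[C:8]=O.FC(F)(F)[CH:5]=[O:1]`. The forecaster reasoned that a four-membered lactone ring would split in one motion into two fragments.

Read the ring with me. It holds four atoms: C5, C6, C8 and O1. Two methyl groups stand on C6, the trifluoromethyl group stands on C5, and C8 carries the carbonyl oxygen. C6-C5 and O1-C8 break, while C6-C8 and C5-O1 each rise to a double bond, which leaves a ketene on one side and an aldehyde on the other. The step drawn here, read from left to right, is a [2+2] cycloreversion of a beta-lactone to a ketene and a carbonyl compound.

What does that cost? The forecaster argued that breaking two sigma bonds while building only two pi bonds should be expensive. The forecaster judged that the ketene would be a high-energy product. The forecaster reasoned that the electron-withdrawing trifluoromethyl group should make the aldehyde a costly product as well. The forecaster concluded that all of this would be paid for in the barrier.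

And the two bonds that break? The forecaster reasoned that the trifluoromethyl group on C5 should stabilize negative charge on O1. The forecaster argued that any positive character at C5 would be very unfavorable. The forecaster reasoned that the two methyl groups on C6 should help the enolate-like fragment as it develops. You would then expect both ring bonds to be stretched at the transition state, with O1-C8 clearly more broken than C6-C5. The forecaster assumed that the carbon-carbon bond would have to be weakened substantially for the ketene to form.

And the look of the transition state? The forecaster pictured it in the middle of the path. The forecaster reasoned that neither product pi system should be complete there.

Now turn to the calculation, and begin with its convention. Unless something else is named, an energy here is a free energy (harmonic, 1 M) at M06-2X/def2-TZVP on geometries from B3LYP-D3(BJ)/def2-SVP in the gas phase, and a barrier is counted from the reactant at its lowest located minimum. The two sides of the drawing are separated by a reaction energy in free energy (harmonic, 1 M) between the separate, relaxed molecules of the two sides at M06-2X/def2-TZVP//B3LYP-D3(BJ)/def2-SVP in the gas phase that comes to 24.1 kcal/mol. How high is the climb? The calculation gives a barrier in free energy (harmonic, 1 M) above the reactant at its lowest located minimum at M06-2X/def2-TZVP//B3LYP-D3(BJ)/def2-SVP in the gas phase that comes to 56.6 kcal/mol. The blind forecast of 48.0 kcal/mol for the barrier in free energy (harmonic, 1 M) above the reactant at its lowest located minimum at M06-2X/def2-TZVP//B3LYP-D3(BJ)/def2-SVP in the gas phase came out 8.6 kcal/mol too low.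

Next, you want the geometry. One breaking bond shows C6-C5 measuring 1.56 Å at the reactant end of the path and then C6-C5 measuring 1.95 Å at the transition state. The forecast of 1.95 Å for C6-C5 came out exactly right, which counts as a hit. The other shows O1-C8 measuring 1.38 Å at the reactant end of the path and then O1-C8 measuring 2.22 Å at the transition state. The forecast of 2.10 Å for O1-C8 came out 0.12 Å too short, which counts as a hit.

What moves over the saddle? The optimised structure has a single imaginary frequency of 569i cm-1, and the path runs in one stage. C6-C5 makes up 48% of the stretching of the two breaking bonds in the imaginary mode, and O1-C8 makes up 52% of the stretching of the two breaking bonds in the imaginary mode.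

How far have the bonds come by then? The charges are IAO charges and the bond orders are of Wiberg's kind, in the IAO basis, at B3LYP-D3(BJ)/def2-SVP. Look at the charges on the new carbonyl group: you find -0.36 e on O1 at the reactant end of the path and then -0.55 e on O1 at the transition state. Its carbon partner has 0.04 e on C5 at the reactant end of the path and then 0.16 e on C5 at the transition state. The breaking pair stands at a bond order of 0.48 for C6-C5 and a bond order of 0.20 for O1-C8. The two remaining ring bonds carry a bond order of 1.25 for C6-C8 and a bond order of 1.40 for C5-O1. C6-C5 has covered 51% of the way to its product bond order, and O1-C8 has covered 81% of the way to its product bond order. The two breaking bonds have made 66% of their change in bond order on average, alongside a synchronicity of 0.78 at the transition state. The blind forecast that the transition state would be central does not hold: the transition state is late.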